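Read off the drawn structures, `CC[C:4]#[N+:2][O-:9]` carries an ethyl group on C4, which is triply bonded to the positively charged N2, and N2 in turn holds the negatively charged O9. Its partner `O=C1C=CC(=O)[CH:8]=[C:3]1F` is a six-membered ring with two carbonyl groups and two ring double bonds. One of these double bonds is C3-C8. C3 bears the fluorine and C8 a hydrogen, and each of the two atoms sits next to one of the carbonyl carbons. The other ring double bond has no fluorine and takes no part in this step. In the product `CC[C:4]1=[N:2][O:9][C@@H:8]2C(=O)C=CC(=O)[C@:3]12F` the bond C4-C3 forms and the bond O9-C8 forms, so a five-membered ring is fused onto the six-membered one. C4-N2 drops to a double bond, and C3-C8 drops to a single bond. C3 ends as a carbon with four different neighbours, among them the fluorine and C4, and C8 keeps its hydrogen beside the new link to O9. At the saddle point the reacting atoms C4, N2, O9, C8 and C3 form a ring of five atoms. The saddle point and the minima on both sides of it were optimised at B3LYP-D3(BJ)/def2-SVP in the gas phase, and every other level enters as a single point on those structures. How high is the barrier, and how far does the number depend on the level that is named with it? A convention is needed for the energies: unless something else is named, an energy here is an electronic energy at B3LYP-D3(BJ)/def2-SVP in the gas phase, and a barrier is counted from the separated molecules. The shifts come before the barriers themselves, taken one basis set after another within one family of levels and then on to the next family. With the same family kept, going from B3LYP-D3(BJ)/def2-SVP to B3LYP-D3(BJ)/def2-TZVP//B3LYP-D3(BJ)/def2-SVP, in electronic energy in the gas phase, raises the barrier, counted from the separated molecules, by 3.9 kcal/mol. Turning to the second family, going from B3LYP-D3(BJ)/def2-SVP to PBE0-D3(BJ)/def2-SVP//B3LYP-D3(BJ)/def2-SVP, in electronic energy in the gas phase, moves the barrier, counted from the separated molecules, by 0.3 kcal/mol, which counts as about the same. On the same structures, going from B3LYP-D3(BJ)/def2-SVP to PBE0-D3(BJ)/def2-TZVP//B3LYP-D3(BJ)/def2-SVP, in electronic energy in the gas phase, raises the barrier, counted from the separated molecules, by 3.1 kcal/mol. Two range-separated levels remain. For one of them, going from B3LYP-D3(BJ)/def2-SVP to ωB97X-D/def2-SVP//B3LYP-D3(BJ)/def2-SVP, in electronic energy in the gas phase, raises the barrier, counted from the separated molecules, by 3.8 kcal/mol. For the other, going from B3LYP-D3(BJ)/def2-SVP to ωB97M-V/def2-TZVP//B3LYP-D3(BJ)/def2-SVP, in electronic energy in the gas phase, raises the barrier, counted from the separated molecules, by 4.8 kcal/mol. What, then, are the barriers of this addition level by level? In the calculation, keeping the structures of the saddle point and of the minima on both sides as B3LYP-D3(BJ)/def2-SVP gave them, the barrier in electronic energy above the separated molecules in the gas phase is 6.1 kcal/mol at B3LYP-D3(BJ)/def2-SVP, 10.1 kcal/mol at B3LYP-D3(BJ)/def2-TZVP, 5.8 kcal/mol at PBE0-D3(BJ)/def2-SVP, 9.2 kcal/mol at PBE0-D3(BJ)/def2-TZVP, 10.9 kcal/mol at ωB97M-V/def2-TZVP and 9.9 kcal/mol at ωB97X-D/def2-SVP.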